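`CC(=O)[CH:9]=[N+:8]=[N-:7].C[C:4](C)=[CH2:5]>>CC(=O)[C@H:9]1[N:8]=[N:7][CH2:5][C:4]1(C)C`

`C[CH:9]=[N+:8]=[N-:7].C[C:4](C)=[CH2:5]>>C[C@@H:9]1[N:8]=[N:7][CH2:5][C:4]1(C)C`

One class holds both reactions shown: taken from left to right as drawn, either one is a 1,3-dipolar cycloaddition of a diazo compound to an alkene.

Both reactions take the same alkene, with its double bond between C4 and C5, and both set a diazo unit against it, the chain C9, N8, N7, with a positive charge drawn on N8 and a negative one on N7. On the left-hand side of each stand two separate molecules, the diazo compound and the alkene. On the right-hand side stands one molecule, a five-membered ring that runs C9, N8, N7, C5, C4 and back to C9. Reading across, in each reaction two bonds form that the left-hand side lacks: C9-C4 forms, and N7-C5 forms. C9-N8 drops to a single bond, and C4-C5 drops to a single bond. The drawn charges on N8 and N7 are gone on the right-hand side.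

One group differs. In the acetyl member C9 carries an acetyl group, bonded through its carbonyl carbon; in the methyl member C9 carries a methyl group. The group sits directly on an atom whose bonds change, on both sides of each reaction. On the left-hand side C9 is the end carbon of the diazo unit; on the right-hand side it is a ring carbon bonded to N8 and C4.

What is compared throughout is the electronic reaction energy in the gas phase; structures are not part of the comparison: reactants and products are those optimised at B3LYP-D3(BJ)/def2-SVP for both levels; both reaction energies are defined alike: the difference between the separate, relaxed molecules of the two sides, with the left-hand side subtracted; which member has the lower, that is the more negative, reaction energy is said only for differences above 1.0 kcal/mol. The acetyl member has a reaction energy of -25.8 kcal/mol at M06-2X/def2-TZVP, the methyl member one of -35.2 kcal/mol; the two differ by 9.4 kcal/mol, with the methyl member the lower. The acetyl member's reaction energy at ωB97M-V/def2-TZVP amounts to -30.1 kcal/mol, the methyl member's to -38.9 kcal/mol; the methyl member's reaction energy is the lower of the two, by 8.8 kcal/mol. Run the methyl member's reaction forwards and the acetyl member's backwards, on paper: the energy of that exchange is the methyl member's reaction energy less the acetyl member's. The acetyl member's reaction energy shifts by -4.3 kcal/mol between M06-2X/def2-TZVP and ωB97M-V/def2-TZVP; the methyl member's shifts by -3.7 kcal/mol; the difference was -9.4 kcal/mol and becomes -8.8 kcal/mol: a change of 0.6 kcal/mol. From 150 reactions of this class 132 pairs were formed and counted: a reaction energy shifts by 3.7 kcal/mol in the median, a difference by 0.2 kcal/mol (sizes only); eight in ten differences change by 0.4 kcal/mol at most; for the 85 pairs that can be ranked at M06-2X/def2-TZVP, the ranking at ωB97M-V/def2-TZVP is the same in 80, reversed in none and too close to call in 5; this pair is part of that count. For a pair of the class that was not counted, the difference at M06-2X/def2-TZVP serves as the estimate at ωB97M-V/def2-TZVP, to within 0.4 kcal/mol eight times out of ten; the ranking is kept in 80 of 85 ranked pairs; for a single reaction energy the median shift is 3.7 kcal/mol, two times the difference's 0.2 kcal/mol or more; what is measured is the change of level, not the error of either level. Held against that rule, this pair's difference changes by 0.6 kcal/mol, outside the rule's 0.4 kcal/mol; and the methyl member keeps the lower reaction energy from M06-2X/def2-TZVP to ωB97M-V/def2-TZVP.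

How often such an estimate holds was counted on some computed cases of the class; for further cases it may hold less often.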